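Notes to self, one step to keep: `O(C)c1c(cc(Cc2ccc(CC)cc2)c(c1)Cl)[C@H]1[C@H](O)[C@H:2]([C@@H:5]([C@@H](CO)S1)[O:1][C:4](=[O:6])C)O>>[C@@H]1(S[C@@H](c2cc(c(cc2OC)Cl)Cc2ccc(cc2)CC)[C@H](O)[C:2](=[CH:5]1)O)CO.[C:4](=[O:1])(C)[OH:6]`.

On seeing these structures, the forecaster pictured the acetate leaving C5 while O6 reached around for H2 on C2.

As drawn, the step is a loss of acetic acid from an acetate.

Reading the drawing: the ring of the reactant holds six atoms, one of them sulfur. C5 bears the acetate through O1, and O6 is the carbonyl oxygen on C4. The neighbouring ring carbon C2 bears a hydroxyl group and H2. On the other side of C5 sits the ring carbon with the hydroxymethyl group. Between the two sides O6-H2 forms, while C5-O1 and C2-H2 break. C5-C2 becomes double in the ring. O1-C4 turns into a double bond and C4-O6 drops to a single bond, which leaves acetic acid as the second product.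

Now the forecaster's reasoning. It expected the stretching of C5-O1 to run well ahead of the proton transfer. It reasoned that C5 would therefore carry some cationic character and the acetate some anionic character. That should give a long C5-O1 distance at the saddle point. H2 should sit in flight but closer to O6, because O6 was taken to be the more basic partner.

For the barrier, the forecaster judged that a secondary centre at C5 would help. It reasoned that the hydroxyl group on C2, the hydroxymethyl group and the ring sulfur would withdraw electron density and disfavour positive charge at C5. The forecaster allowed that the hydroxyl group on C2 might make H2 more labile. The enol was not expected to gain much stabilisation at a stage leaning toward ions. It thought the ring would have to twist to bring the forming double bond toward planarity. It concluded that these penalties would raise the barrier over that of a simple secondary acetate.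

Now the calculation.

The origin of both geometries and energies is OrbMol v2, a neural network potential. The potential aims to copy ωB97M-V with def2-TZVPD. A small network taught on related steps at the potential's target DFT level corrected each electronic energy. Barriers start from the path's first minimum, as gas-phase electronic energy.

The climb comes out as an activation barrier of 46.3 kcal/mol. The blind guess of 50.0 kcal/mol for the barrier proved 3.7 kcal/mol too high. For the step as a whole there is a reaction energy of -4.8 kcal/mol from start to end of the path, the products lying together as one complex. The barrier comes from a single initial conformer.

On to the geometry of the saddle point. GFN2-xTB provided the Wiberg bond orders. The bonds that break show a C5-O1 bond order of 0.27 at the saddle and a C2-H2 bond order of 0.47. The bond that forms has an O6-H2 bond order of 0.32. Around the acetate carbon and in the ring the calculation yields a C4-O6 bond order of 1.40, an O1-C4 bond order of 1.50 and a C5-C2 bond order of 1.32.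

Then the lengths. The bond that H2 gives up shows C2-H2 of length 1.09 Å at the reactant end and C2-H2 measuring 1.28 Å in the transition state. On the receiving side the computed structure has an O6-H2 separation of 1.36 Å at the transition state. H2 is still closer to C2 there, so the guess that it would sit closer to O6 did not hold. The forecast of 1.25 Å for O6-H2 came out 0.11 Å too short. The comparison value for this bond is O6-H2 measuring 0.97 Å at the product end of the path. The leaving acetate shows C5-O1 of length 1.45 Å at the reactant end against C5-O1 measuring 2.05 Å at the saddle point. The forecast of 2.10 Å for C5-O1 lay 0.05 Å too long. Electronic energies hold no zero-point energy, while a hydrogen moves in this step.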